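Start with what sits on the reacting atoms. In `[NH2:10][CH-:9][NH+:5]=[CH2:1]` the nitrogen N10 is an amino group on C9, the carbon with the formal minus charge. Next to C9 stands N5, which has the formal plus charge, the hydrogen H5 and a double bond to the methylene end C1. The partner, acetic acid `C[C:6](O)=[O:2]`, brings the carbon C6 with a methyl group and a hydroxyl group on it, plus the carbonyl oxygen O2.

Comparing the two sides of the arrow, H10 moves from N10 to O2 and H5 moves from N5 to C6. Two bonds form, O2-H10 and C6-H5, and two break, H10-N10 and H5-N5. C9-N10 rises to a double bond and C6-O2 drops to a single bond. The products are `[H]/N=C/N=C`, with no formal charges left, and `C[CH:6](O)[OH:2]`, where C6 holds a methyl group, two hydroxyl groups and a hydrogen.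

The saddle point and the minima on both sides were optimised at B3LYP-D3(BJ)/def2-SVP; every other level here is a single point on those geometries. A barrier always belongs to some level. How high is this saddle point where the geometry was found? What do the other levels give for it? How far apart do those figures lie?

For the numbers, unless something else is named, an energy here is an electronic energy at B3LYP-D3(BJ)/def2-SVP in the gas phase, and a barrier is counted from the separated molecules. On that footing the step carries a barrier of 25.7 kcal/mol in electronic energy above the separated molecules at B3LYP-D3(BJ)/def2-SVP in the gas phase. Scoring the same structures again gives a barrier of 30.6 kcal/mol in electronic energy above the separated molecules at B3LYP/def2-SVP//B3LYP-D3(BJ)/def2-SVP in the gas phase. Moving on to the next name, the calculation has a barrier of 37.3 kcal/mol in electronic energy above the separated molecules at M06-2X/def2-TZVP//B3LYP-D3(BJ)/def2-SVP in the gas phase. The third of the other levels brings a barrier of 38.9 kcal/mol in electronic energy above the separated molecules at ωB97M-V/def2-TZVP//B3LYP-D3(BJ)/def2-SVP in the gas phase.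

Now the balance between the two sides of the arrow. The starting point is a reaction energy in electronic energy between the separate, relaxed molecules of the two sides at B3LYP-D3(BJ)/def2-SVP in the gas phase that comes to -3.3 kcal/mol. Next stands a reaction energy in electronic energy between the separate, relaxed molecules of the two sides at B3LYP/def2-SVP//B3LYP-D3(BJ)/def2-SVP in the gas phase that comes to -3.4 kcal/mol. The step also has a reaction energy in electronic energy between the separate, relaxed molecules of the two sides at M06-2X/def2-TZVP//B3LYP-D3(BJ)/def2-SVP in the gas phase that comes to -9.8 kcal/mol. Finally there is a reaction energy in electronic energy between the separate, relaxed molecules of the two sides at ωB97M-V/def2-TZVP//B3LYP-D3(BJ)/def2-SVP in the gas phase that comes to -10.5 kcal/mol.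

Back to the saddle point, with each level set against the one that produced the structures. Going from B3LYP-D3(BJ)/def2-SVP to B3LYP/def2-SVP//B3LYP-D3(BJ)/def2-SVP, in electronic energy in the gas phase, raises the barrier, counted from the separated molecules, by 4.9 kcal/mol. Taking the levels in the same order, going from B3LYP-D3(BJ)/def2-SVP to M06-2X/def2-TZVP//B3LYP-D3(BJ)/def2-SVP, in electronic energy in the gas phase, raises the barrier, counted from the separated molecules, by 11.6 kcal/mol. For the remaining level, going from B3LYP-D3(BJ)/def2-SVP to ωB97M-V/def2-TZVP//B3LYP-D3(BJ)/def2-SVP, in electronic energy in the gas phase, raises the barrier, counted from the separated molecules, by 13.1 kcal/mol.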